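Look first at what sits on the reacting atoms in `O=c1o[cH:3][cH:1][cH:9][cH:6]1.CS[C:7]#[CH:2]>>CS[C:7]1=[CH:2][C@H:6]2C(=O)O[C@@H:3]1[CH:1]=[CH:9]2`. In the pyrone ring, C6 stands next to the ring carbonyl and C3 stands next to the ring oxygen. On the alkyne, C7 carries the sulfur with its methyl group, and C2 is the open end with one hydrogen. C6-C2 and C3-C7 are the two new bonds, so the ring oxygen and the carbonyl carbon become a bridge between C3 and C6. As drawn, from left to right, this step is a Diels-Alder reaction of a 2-pyrone with an alkyne.

The forecaster reasoned that the ring carbonyl would pull density out of the diene and that the sulfur would feed the triple bond. It reasoned that C2 should be the nucleophilic end, and it mistook C6 for the most electrophilic diene position, though the electrophilic end of this diene is C3. That supposed polar pairing was thought to lower the barrier. The forecaster expected the stiff triple bond to resist bending. The pyrone would also have to give up its partial ring stabilization. The forecaster judged that these costs would weigh against the polar help. For the reaction energy, turning two pi bonds into two sigma bonds should pay strongly. The forecaster expected that gain to be offset by the lost ring stabilization and by the price of the bicyclic lactone bridge. The adduct should still lie below the separated molecules.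

What follows is electronic energy at ωB97M-V/def2-TZVP on geometries from B3LYP-D3(BJ)/def2-SVP in the gas phase wherever nothing else is named, with each barrier counted from the separated molecules. The calculation gives the step a 20.8 kcal/mol barrier in electronic energy above the separated molecules at ωB97M-V/def2-TZVP//B3LYP-D3(BJ)/def2-SVP in the gas phase. The blind forecast of 27.0 kcal/mol for the barrier in electronic energy above the separated molecules at ωB97M-V/def2-TZVP//B3LYP-D3(BJ)/def2-SVP in the gas phase was 6.2 kcal/mol too high.

Now the kinds of energy, starting from that bare electronic figure. With zero-point energy, the step has a 21.5 kcal/mol barrier in electronic energy with zero-point energy above the separated molecules at ωB97M-V/def2-TZVP//B3LYP-D3(BJ)/def2-SVP in the gas phase. Enthalpy shows a 21.0 kcal/mol barrier in enthalpy above the separated molecules at ωB97M-V/def2-TZVP//B3LYP-D3(BJ)/def2-SVP in the gas phase. Moving to free energy, the step has a 34.3 kcal/mol barrier in free energy (harmonic, 1 atm) above the separated molecules at ωB97M-V/def2-TZVP//B3LYP-D3(BJ)/def2-SVP in the gas phase. Treating the low modes after Grimme gives a 34.7 kcal/mol barrier in free energy (low modes after Grimme, 1 atm) above the separated molecules at ωB97M-V/def2-TZVP//B3LYP-D3(BJ)/def2-SVP in the gas phase. The standard state of a free energy for a dissolved species is the fixed concentration at which every molecule is counted. On that footing, the harmonic treatment gives a 32.4 kcal/mol barrier in free energy (harmonic, 1 M) above the separated molecules at ωB97M-V/def2-TZVP//B3LYP-D3(BJ)/def2-SVP in the gas phase. The Grimme treatment then comes to a 32.8 kcal/mol barrier in free energy (low modes after Grimme, 1 M) above the separated molecules at ωB97M-V/def2-TZVP//B3LYP-D3(BJ)/def2-SVP in the gas phase.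

Now keep the structures in place and change the method. On the geometries optimised at B3LYP-D3(BJ)/def2-SVP, the saddle point's and those of the minima on both sides, the barrier in electronic energy above the separated molecules in the gas phase comes to 16.8 kcal/mol at B3LYP-D3(BJ)/def2-SVP, 16.2 kcal/mol at PBE0-D3(BJ)/def2-TZVP, 22.6 kcal/mol at ωB97X-D/6-311+G(d,p), 21.0 kcal/mol at ωB97X-D/def2-SVP and 20.8 kcal/mol at ωB97M-V/def2-TZVP. Taking the shifts one at a time, going from B3LYP-D3(BJ)/def2-SVP to PBE0-D3(BJ)/def2-TZVP//B3LYP-D3(BJ)/def2-SVP, in electronic energy in the gas phase, moves the barrier, counted from the separated molecules, by 0.6 kcal/mol, which counts as about the same. Going from B3LYP-D3(BJ)/def2-SVP to ωB97X-D/def2-SVP//B3LYP-D3(BJ)/def2-SVP, in electronic energy in the gas phase, raises the barrier, counted from the separated molecules, by 4.2 kcal/mol. Likewise, going from B3LYP-D3(BJ)/def2-SVP to ωB97X-D/6-311+G(d,p)//B3LYP-D3(BJ)/def2-SVP, in electronic energy in the gas phase, raises the barrier, counted from the separated molecules, by 5.8 kcal/mol.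

What remains is where the step leads. The path ends with a -36.1 kcal/mol reaction energy in electronic energy between the minima at the two ends of the path at ωB97M-V/def2-TZVP//B3LYP-D3(BJ)/def2-SVP in the gas phase. The same two minima show a -32.9 kcal/mol reaction energy in electronic energy between the minima at the two ends of the path at B3LYP-D3(BJ)/def2-SVP in the gas phase. The step has a -41.0 kcal/mol reaction energy in electronic energy between the separate, relaxed molecules of the two sides at ωB97M-V/def2-TZVP//B3LYP-D3(BJ)/def2-SVP in the gas phase. The blind forecast of -22.0 kcal/mol for the reaction energy in electronic energy between the separate, relaxed molecules of the two sides at ωB97M-V/def2-TZVP//B3LYP-D3(BJ)/def2-SVP in the gas phase was 19.0 kcal/mol too high.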